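Only the drawn structures, the bonds that change, the level and the medium were open to the forecaster of this case, while every number of the calculation stayed hidden from it. The step as drawn is `N#CC[N:1]=[N+:4]=[N-:6].COc1cccc([C:5]#[C:2]C)c1>>COc1cccc(-[c:5]2[n:1](CC#N)[n:4][n:6][c:2]2C)c1`. As drawn, from left to right, this step is a 1,3-dipolar cycloaddition of an azide to an alkyne. Partner A is `N#CC[N:1]=[N+:4]=[N-:6]`, which bears N1, N4 and N6, and partner B is `C[C:2]#[C:5]c1cccc(OC)c1`, which bears C2 and C5.

The drawing can be read directly. Partner A carries a cyanomethyl group on N1, and N6 stands at the free end of its nitrogen chain. Partner B carries a methyl group on C2 and a methoxyphenyl ring on C5. Two bonds form, N1-C5 and N6-C2. The product holds a ring of five atoms, with the cyanomethyl group on a ring nitrogen and the two carbon substituents side by side.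

The forecaster reasoned that the cyanomethyl group would lower the accepting orbital of partner A somewhat. It reasoned that the methyl group and the methoxyphenyl ring would make partner B a moderately good donor. The forecaster judged that neither partner would be strongly activated. It thought that an alkyne substituted at both carbons would add to the cost of the step. The forecaster concluded that an uncatalysed thermal step of this kind would have to cross a barrier, and it guessed a single figure for that barrier.

For the geometry, the forecaster mistook the substituted nitrogen N1 for the less nucleophilic end of the azide, though N1 is in fact the more nucleophilic end. It expected the aryl-bearing carbon C5 to be less eager to accept a nitrogen. The forecaster concluded that N1-C5 should therefore be the longer forming bond at the transition state, and that N6-C2 should be the shorter one. It guessed one distance for each of the two. The forecaster judged that a barrier of that height and a strongly exothermic ring closure should put the transition state neither very early nor very late. It concluded that the position would be central.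

The calculation can now be taken up, beginning with the energies. The convention needs stating here: the level is ωB97M-V/def2-TZVP//B3LYP-D3(BJ)/def2-SVP in the gas phase, the energies are given in electronic energy and a barrier is counted from the complex of the two partners, unless something else is named. The path has a single stage. Counted from the separated molecules, the step has a barrier that comes to 10.8 kcal/mol in electronic energy above the separated molecules at B3LYP-D3(BJ)/def2-SVP in the gas phase. Counted from the complex of the two partners, the step has a barrier that comes to 25.2 kcal/mol in electronic energy above the complex of the two partners at ωB97M-V/def2-TZVP//B3LYP-D3(BJ)/def2-SVP in the gas phase. The blind forecast of 23.0 kcal/mol for the barrier in electronic energy above the complex of the two partners at ωB97M-V/def2-TZVP//B3LYP-D3(BJ)/def2-SVP in the gas phase came out 2.2 kcal/mol too low. The path closes with a reaction energy of -66.3 kcal/mol in electronic energy between the minima at the two ends of the path at ωB97M-V/def2-TZVP//B3LYP-D3(BJ)/def2-SVP in the gas phase.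

The climb can be looked at from the side of each partner. The electronic distortion energy of partner A at B3LYP-D3(BJ)/def2-SVP in the gas phase, 20.4 kcal/mol, is larger than that of partner B, 9.0 kcal/mol. Against this cost stands an electronic interaction energy of -18.5 kcal/mol between the two distorted partners at the transition state at B3LYP-D3(BJ)/def2-SVP in the gas phase. The frontier orbitals of each partner come next. Partner A has the HOMO of partner A at -7.9 eV at B3LYP-D3(BJ)/def2-SVP and the LUMO of partner A at -1.6 eV at B3LYP-D3(BJ)/def2-SVP. Partner B has the HOMO of partner B at -5.9 eV at B3LYP-D3(BJ)/def2-SVP and the LUMO of partner B at -0.8 eV at B3LYP-D3(BJ)/def2-SVP. The gap from the HOMO of partner A to the LUMO of partner B at B3LYP-D3(BJ)/def2-SVP, 7.1 eV, is larger than the gap from the HOMO of partner B to the LUMO of partner A at B3LYP-D3(BJ)/def2-SVP, 4.4 eV.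

The geometry of the saddle point is the next question. The optimised structure has N1-C5 measuring 2.27 Å at the transition state; the forecast of 2.25 Å for N1-C5 came out 0.02 Å too short, which counts as a hit. On the free end of the nitrogen chain, the calculation locates N6-C2 measuring 2.13 Å. For this bond, the forecast of 2.15 Å for N6-C2 came out 0.02 Å too long, which counts as a hit. In the finished ring the structure has N1-C5 measuring 1.37 Å at the product end of the path and N6-C2 measuring 1.37 Å.

How far the bonding has moved at the saddle point is a separate matter from distance. The bond orders are of Wiberg's kind, in the IAO basis and the charges are IAO charges, at B3LYP-D3(BJ)/def2-SVP. The two new contacts carry a bond order of 0.22 for N1-C5 at the transition state and a bond order of 0.32 for N6-C2. The bonds within the partners stand at a bond order of 1.43 for N1-N4, a bond order of 2.12 for N4-N6 and a bond order of 2.43 for C5-C2. N1-C5 has covered 18% of the way to its product bond order, and N6-C2 has covered 24% of the way to its product bond order. On average the two forming bonds stand at 21% of their change in bond order. Now the position of the saddle point on the path: the blind forecast that the transition state would be central does not hold: the saddle point is early.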